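I am looking at `CC(=O)[C:7]#[N+:4][N-:3]C.Fc1cc(F)cc([C:1]#[N:9])c1>>CC(=O)[c:7]1[n:4][n:3](C)[c:1](-c2cc(F)cc(F)c2)[n:9]1`: how far along its path does the saddle point of this step lie, and where does that stand among steps of its kind?

Let us start with the bonds. Two bonds have to be made, C7-N9 and N3-C1, and two bonds drawn as triple bonds in the reactants, C7-N4 and N9-C1, end up as bonds of a ring.

The step drawn here, read from left to right, is a 1,3-dipolar cycloaddition of a nitrile imine to a nitrile.

Now take the molecules one at a time. The nitrile imine is `C[N-:3][N+:4]#[C:7]C(C)=O`. Its three-atom chain runs C7, N4, N3. C7 is tied to N4 by a triple bond, N4 carries the formal plus charge, and N3 carries the formal minus charge. C7 bears an acetyl group, with the carbonyl carbon of that group bonded directly to C7. N3 bears a methyl group. N4, in the middle of the chain, bears no group at all: its only neighbours are C7 and N3.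

The nitrile is `[N:9]#[C:1]c1cc(F)cc(F)c1`. Its cyano group holds C1 and N9, joined by a triple bond. N9 is the terminal atom and has C1 as its only neighbour. C1 is bonded to a phenyl ring, and that ring carries two fluorines, each meta to the ring carbon that holds C1.

Now bring the two molecules into contact, end to end. C7 of the nitrile imine meets N9 of the nitrile, and C7-N9 is a new bond. N3 meets C1, and N3-C1 is a new bond too, joining the nitrogen that bears the methyl group to the carbon that bears the aryl ring. The bond between the two nitrogens of the chain stays in place. The product is `CC(=O)[c:7]1[n:9][c:1](-c2cc(F)cc(F)c2)[n:3](C)[n:4]1`. Its ring is five-membered, with three nitrogens and two carbons, and going round it the atoms stand in the order C7, N4, N3, C1, N9. N4 and N9 are the two ring atoms that carry nothing. The acetyl group stays on C7, the methyl group on N3 and the difluorophenyl group on C1.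

At B3LYP-D3(BJ)/def2-SVP in the gas phase: electronic energies, counted from the complex of the two partners; a bond's progress is the share made of its change in Wiberg bond order between the path's two ends.

11.5 kcal/mol up to the saddle point, -73.2 kcal/mol from end to end of the path.

The saddle point in numbers: C7-N9 2.11 Å (bond order 0.27) and N3-C1 2.37 Å (bond order 0.17).

At the saddle point the two forming bonds have come 17% of their way on the mean; its class, 47 steps computed alike, has a median of 17%, with eight of ten from 15% to 18%: this step lies at that median.

Of these steps the half with a reaction energy of -78.0 kcal/mol or under has its saddle points at a median of 17%, the other half at 17%: within a point of each other: in this class the two halves do not part; this step is of the less downhill half.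

Beside two other classes computed alike, from the most downhill on, each with its median reaction energy and the median of how far the bonds have come at its saddle points: this step's class, 47 steps: -78.0 kcal/mol, 17%; a ring closure of an N-acyl nitrile imine to a 1,3,4-oxadiazole, 97 steps: -31.8 kcal/mol, 16%; a four-electron ring opening of a 1-azetine, 330 steps: -6.0 kcal/mol, 47%.

In this step's class the bonds have come within 2 points of the class's median in eight of ten or more of the steps: so much to allow for on a next step of the class. At the more reliable ωB97M-V/def2-TZVP the median reaction energy for the ring closure of an N-acyl nitrile imine to a 1,3,4-oxadiazole would be about -41 kcal/mol in place of -31.8 kcal/mol.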